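`[CH:5]#[N+:6][CH2-:7].C/[CH:2]=[CH:1]/C=O`

Bonds to make: C5-C2 forms and C7-C1 forms. Nothing is marked as breaking. I start there.

The partners are `[CH:5]#[N+:6][CH2-:7]` and `C/[CH:2]=[CH:1]/C=O`. In the three-atom partner, C5 and C7 are the two ends and N6 sits between them. N6 carries the formal positive charge, C7 the formal negative one. In the other partner, C2 bears the methyl group and C1 bears the aldehyde group. C2 and C1 are joined by a double bond as drawn.

I join the ends. C5 goes to C2. C7 goes to C1. That closes a ring through C2, C5, N6, C7 and C1, so the drawn product `C[C@@H:2]1[CH:5]=[N:6][CH2:7][C@H:1]1C=O` holds a five-membered ring. C2-C1 drops to a single bond, and C5-N6 drops from a triple to a double bond. The formal charges are gone in the product as drawn. The aldehyde group stays as it was, now on a ring carbon. The methyl group stays on C2.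

At the saddle point, the aldehyde's carbonyl group is s-trans to the reacting C2-C1 double bond. The saddle point and the minima on both sides were optimised at B3LYP-D3(BJ)/def2-SVP. Every other level is a single point on those structures.

Now I need an energy, and a convention comes with it: what follows is electronic energy at B3LYP-D3(BJ)/def2-SVP in the gas phase wherever nothing else is named, with each barrier counted from the separated molecules.

What do I want to know? How high is the barrier at the geometry's own level? What does each other level do to that number? I take the shifts one by one, then the barriers, then the reaction energies.

I begin with the two levels that share a name and differ in basis set. In electronic energy in the gas phase, the change from B3LYP-D3(BJ)/def2-SVP to M06-2X/6-31G(d)//B3LYP-D3(BJ)/def2-SVP moves the barrier, counted from the separated molecules, by 0.1 kcal/mol, which counts as about the same. With the other basis set, in electronic energy in the gas phase, the change from B3LYP-D3(BJ)/def2-SVP to M06-2X/6-311+G(d,p)//B3LYP-D3(BJ)/def2-SVP raises the barrier, counted from the separated molecules, by 1.2 kcal/mol.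

Next level. In electronic energy in the gas phase, the change from B3LYP-D3(BJ)/def2-SVP to PBE0-D3(BJ)/def2-TZVP//B3LYP-D3(BJ)/def2-SVP moves the barrier, counted from the separated molecules, by 0.1 kcal/mol, which counts as about the same.

One level is left. In electronic energy in the gas phase, the change from B3LYP-D3(BJ)/def2-SVP to ωB97X-D/def2-TZVP//B3LYP-D3(BJ)/def2-SVP raises the barrier, counted from the separated molecules, by 3.8 kcal/mol.

Now the barriers themselves. The starting number is a 0.6 kcal/mol barrier in electronic energy above the separated molecules at B3LYP-D3(BJ)/def2-SVP in the gas phase. In the same order as the shifts, the calculation finds a 0.8 kcal/mol barrier in electronic energy above the separated molecules at M06-2X/6-31G(d)//B3LYP-D3(BJ)/def2-SVP in the gas phase. Then comes a 1.9 kcal/mol barrier in electronic energy above the separated molecules at M06-2X/6-311+G(d,p)//B3LYP-D3(BJ)/def2-SVP in the gas phase. The next single point yields a 0.5 kcal/mol barrier in electronic energy above the separated molecules at PBE0-D3(BJ)/def2-TZVP//B3LYP-D3(BJ)/def2-SVP in the gas phase. The closing entry of the row is a 4.5 kcal/mol barrier in electronic energy above the separated molecules at ωB97X-D/def2-TZVP//B3LYP-D3(BJ)/def2-SVP in the gas phase.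

What about the energy of the whole step, from two molecules to one ring? At the geometry's own level I have a reaction energy in electronic energy between the separate, relaxed molecules of the two sides at B3LYP-D3(BJ)/def2-SVP in the gas phase that comes to -64.9 kcal/mol. The same order again brings a reaction energy in electronic energy between the separate, relaxed molecules of the two sides at M06-2X/6-31G(d)//B3LYP-D3(BJ)/def2-SVP in the gas phase that comes to -75.1 kcal/mol. Beside it stands a reaction energy in electronic energy between the separate, relaxed molecules of the two sides at M06-2X/6-311+G(d,p)//B3LYP-D3(BJ)/def2-SVP in the gas phase that comes to -70.4 kcal/mol. I note next a reaction energy in electronic energy between the separate, relaxed molecules of the two sides at PBE0-D3(BJ)/def2-TZVP//B3LYP-D3(BJ)/def2-SVP in the gas phase that comes to -71.6 kcal/mol. The row ends with a reaction energy in electronic energy between the separate, relaxed molecules of the two sides at ωB97X-D/def2-TZVP//B3LYP-D3(BJ)/def2-SVP in the gas phase that comes to -69.6 kcal/mol.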